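`C[Si](C)(C)O[C:1](=[CH2:9])[CH2:2][S:8][C:4]#[N:6]`

The bond N6-C9 has to form and the bond S8-C2 has to break. In `[CH2:9]=[C:1]([CH2:2][S:8][C:4]#[N:6])O[Si](C)(C)C`, C1 carries the trimethylsilyloxy group, a double bond to the terminal methylene carbon C9, and a single bond to the methylene carbon C2. C2 is bonded to the sulfur S8, and S8 to C4, which holds N6 by a triple bond.

What else has to change on the way to `[CH2:2]=[C:1]([CH2:9][N:6]=[C:4]=[S:8])O[Si](C)(C)C`? C2-C1 rises to a double bond and C1-C9 drops to a single bond. C4-S8 rises to a double bond, and N6-C4 passes from a triple to a double bond. The group of N6, C4 and S8 stays in one piece and ends up bonded through nitrogen to C9.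

Which atoms take part at the saddle point? There the reacting atoms C1, C2, S8, C4, N6 and C9 form a ring of six atoms. This saddle point and the minima on both sides were optimised at B3LYP-D3(BJ)/def2-SVP. Each other level below is a single point on those geometries.

How high is the barrier at the level of the geometries? For what comes, energies are given in electronic energy at B3LYP-D3(BJ)/def2-SVP in the gas phase, unless something else is named, and a barrier is counted from the reactant at its lowest located minimum. The calculation finds a barrier of 20.6 kcal/mol in electronic energy above the reactant at its lowest located minimum at B3LYP-D3(BJ)/def2-SVP in the gas phase.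

What is the energy of the whole step at that level? For the conversion of `C=C(CSC#N)O[Si](C)(C)C` into `C=C(CN=C=S)O[Si](C)(C)C` there is a reaction energy in electronic energy between the separate, relaxed molecules of the two sides at B3LYP-D3(BJ)/def2-SVP in the gas phase that comes to -12.7 kcal/mol.

What does B3LYP/def2-SVP give on these geometries? Here the step has a barrier of 22.3 kcal/mol in electronic energy above the reactant at its lowest located minimum at B3LYP/def2-SVP//B3LYP-D3(BJ)/def2-SVP in the gas phase. Set against B3LYP-D3(BJ)/def2-SVP, B3LYP/def2-SVP//B3LYP-D3(BJ)/def2-SVP raises the barrier, counted from the reactant at its lowest located minimum, by 1.8 kcal/mol, both in electronic energy in the gas phase. For the whole step, this single point gives a reaction energy in electronic energy between the separate, relaxed molecules of the two sides at B3LYP/def2-SVP//B3LYP-D3(BJ)/def2-SVP in the gas phase that comes to -14.0 kcal/mol.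

One further level remains. How high is the barrier there? Its single points yield a barrier of 28.8 kcal/mol in electronic energy above the reactant at its lowest located minimum at M06-2X/def2-TZVP//B3LYP-D3(BJ)/def2-SVP in the gas phase. Set against B3LYP-D3(BJ)/def2-SVP, M06-2X/def2-TZVP//B3LYP-D3(BJ)/def2-SVP raises the barrier, counted from the reactant at its lowest located minimum, by 8.2 kcal/mol, both in electronic energy in the gas phase. And the energy of the whole step? The conversion comes out with a reaction energy in electronic energy between the separate, relaxed molecules of the two sides at M06-2X/def2-TZVP//B3LYP-D3(BJ)/def2-SVP in the gas phase that comes to -6.5 kcal/mol.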